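Which bonds break in the step `COC(=O)C[C:9]1=[C:6](C)[N:1](C)[C:3](=[O:5])[C:2]1=O>>COC(=O)C[C:9](/[C:6](C)=[N:1]/C)=[C:2]=O.[C-:3]#[O+:5]`, and what does each side of it hold?

In the ring on the left, N1 carries a methyl group, C6 a methyl group, and C9 a methylene group that leads on to the methyl ester group, while C3 is a carbonyl carbon with O5 as its oxygen and C2 is a ketone carbon. The step drawn here, read from left to right, is a loss of carbon monoxide from a pyrrole-2,3-dione to an imidoylketene.

The reactant `COC(=O)C[C:9]1=[C:6](C)[N:1](C)[C:3](=[O:5])[C:2]1=O` is a single molecule built on a five-membered ring. The product side holds two molecules, the open chain `C/[N:1]=[C:6](\C)[C:9](=[C:2]=O)CC(=O)OC` and carbon monoxide `[C-:3]#[O+:5]`. Two bonds break, N1-C3 and C3-C2, and both of them end at C3. No pair of atoms is joined on the product side that is not already joined in the ring. C3 and O5 leave as carbon monoxide: C3-O5, drawn double in the ring, is drawn triple there, with a negative formal charge on C3 and a positive one on O5. In the open chain, N1-C6 rises to a double bond, which is the imine of the chain, with its methyl groups on N1 and C6. C9-C6 drops to a single bond. C2-C9 rises to a double bond, and this is the ketene end of the chain.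

Each reaction energy is the difference between the separate, relaxed molecules of the two sides: what the product side has, less what the reactant side has; in this class one molecule becomes two; geometries, harmonic frequencies and energies are all computed at B3LYP-D3(BJ)/def2-SVP in the gas phase. In electronic energy the reaction energy is 44.3 kcal/mol, with zero-point energy 39.3 kcal/mol: this step's correction comes to -5.0 kcal/mol. The correction is a change in zero-point energy, the energy that every vibration keeps even at absolute zero: where one molecule splits, some of its vibrations turn into translation and rotation of the two parts, which takes from the product side's zero-point energy. For the 8,144 computed steps of whatever class in which one molecule becomes two, the largest with 24 non-hydrogen atoms, -3.8 kcal/mol is the median correction, and from -5.0 kcal/mol to -2.4 kcal/mol lie four in five; for a step whose class is not counted, that gives: electronic reaction energy less 3.8 kcal/mol, margin 1.4 kcal/mol. Among 226 counted steps of this class the median correction is -4.8 kcal/mol; -5.1 kcal/mol to -4.6 kcal/mol holds four in five; this step lies inside that range. The reaction energy with zero-point energy of a further step of this class is estimated by its electronic reaction energy less 4.8 kcal/mol, the margin being 0.3 kcal/mol, as far as that range reaches from the median; such a margin covers the correction alone and says nothing of how accurate either reaction energy is. On this step, by the count of molecules alone, 44.3 kcal/mol less 3.8 kcal/mol gives 40.5 kcal/mol, 1.2 kcal/mol from the computed 39.3 kcal/mol: inside the count's margin of 1.4 kcal/mol. With the class's median instead, 44.3 kcal/mol less 4.8 kcal/mol makes 39.5 kcal/mol, 0.2 kcal/mol away from the computed 39.3 kcal/mol, inside the class's margin of 0.3 kcal/mol; the nearer estimate is the class's. With the geometries unchanged, a better level, ωB97M-V/def2-TZVP, gives this step an electronic reaction energy of +33.2 kcal/mol.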